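The forecaster had the two drawn molecules, the product, the list of bonds that change, the level of theory and the gas phase as the medium. It had no energy, no distance and no bond order from the calculation. What the drawings show is quickly told: partner A is `[CH2:3]=[C:2](C)[C:7](=[CH2:6])F`, which bears C2, C3, C6 and C7, and partner B is `[O:9]=[CH:1]C(F)(F)F`, which bears C1 and O9. The four carbons of partner A run C3, C2, C7, C6, with a methyl group on C2 and a fluorine on C7. Partner B is an aldehyde that carries a trifluoromethyl group on C1. In the product C6-C1 is a new bond and C3-O9 is a new bond, so a ring closes that holds five carbons and one oxygen, as in `CC1=C(F)C[C@H](C(F)(F)F)OC1`.

The forecaster reasoned that the trifluoromethyl group makes the aldehyde hungry for electrons, and that partner A would feed electron density into it. It thought that the methyl group and the fluorine push some density toward the two ends of partner A. From an activated aldehyde and a moderately willing four-carbon partner it expected a barrier of middling height. The forecaster judged C1 to be the electrophilic end of the aldehyde, so the carbon-carbon contact should be the tighter one at the saddle point. The carbon-oxygen contact was expected to be noticeably longer, since the forecaster thought oxygen the weaker bond maker toward carbon and thought that its lone pairs would push against the approaching partner. The forecaster argued that trading two pi bonds for two sigma bonds should release plenty of energy, and that the saddle point should therefore come early, with long forming bonds.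

Now the geometry. At the saddle point the six reacting atoms form a ring, in the exo arrangement, and the path runs in one stage. The optimised structure has a C6-C1 distance of 2.04 Å at the transition state, against a C6-C1 distance of 1.53 Å at the product end of the path. On this carbon-carbon contact, the blind forecast of 2.05 Å for C6-C1 at the transition state came out 0.01 Å too long, which counts as a hit. The other closing contact shows a C3-O9 distance of 2.13 Å, to be set beside a C3-O9 distance of 1.42 Å at the product end of the path. The blind forecast of 2.45 Å for C3-O9 at the transition state came out 0.32 Å too long.

Distances say only part of how much bonding is in place, and bond orders are the next thing to ask for. A word on definitions: charges are IAO charges and bond orders are Wiberg bond orders in the IAO basis, at B3LYP-D3(BJ)/def2-SVP. By that measure C6-C1 has covered 47% of the way to its product bond order at the transition state, and C3-O9 has covered 30% of the way to its product bond order. In the calculation on average the two forming bonds stand at 39% of their change in bond order, and the same bookkeeping yields a synchronicity of 0.78 at the transition state. As to where on the path the saddle point lies, the blind forecast that the transition state would be early holds: the transition state is early.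

Charge also moves between the two molecules on the way up: partner A has given up 0.29 e of charge at the transition state.

That leaves the height of the climb. The convention is this: barriers are counted from the separated molecules; unless something else is named they are given in electronic energy, in the gas phase, at ωB97X-D/def2-SVP//B3LYP-D3(BJ)/def2-SVP. The overall change from the two starting molecules to the ring is a reaction energy in electronic energy between the separate, relaxed molecules of the two sides at ωB97X-D/def2-SVP//B3LYP-D3(BJ)/def2-SVP in the gas phase that comes to -42.1 kcal/mol. Splitting the climb into its parts, the electronic distortion energy of partner A at B3LYP-D3(BJ)/def2-SVP in the gas phase, 23.2 kcal/mol, is larger than that of partner B, 14.7 kcal/mol. Against that cost stands an electronic interaction energy of -27.3 kcal/mol between the two distorted partners at the transition state at B3LYP-D3(BJ)/def2-SVP in the gas phase. A change of medium was tried as well: going from the gas phase to the SMD (solvation model based on density) continuum model of acetonitrile at B3LYP-D3(BJ)/def2-SVP, in electronic energy, moves the barrier, counted from the separated molecules, by 0.4 kcal/mol, which counts as about the same. The saddle point itself stands at a barrier in electronic energy above the separated molecules at ωB97X-D/def2-SVP//B3LYP-D3(BJ)/def2-SVP in the gas phase that comes to 14.1 kcal/mol. Regarding that height, the blind forecast of 17.0 kcal/mol for the barrier in electronic energy above the separated molecules at ωB97X-D/def2-SVP//B3LYP-D3(BJ)/def2-SVP in the gas phase came out 2.9 kcal/mol too high.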